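`CC(C)[C:5]#[N+:6][O-:4].C1CC1[C:3]#[CH:1]`

You ask what happens to the barrier when the group on C5 of this nitrile oxide is changed, with cyclopropylacetylene as the fixed partner.

Let us begin with the drawing and look at what sits on the reacting atoms. Here is the isopropyl member as a whole: `CC(C)[C:5]#[N+:6][O-:4].C1CC1[C:3]#[CH:1]>>CC(C)[c:5]1[n:6][o:4][c:3](C2CC2)[cH:1]1`. Look at the left-hand molecule on its own, `CC(C)[C:5]#[N+:6][O-:4]`. Three atoms in a row do the work: C5, N6 and O4. C5 is triple-bonded to N6, N6 carries a formal positive charge, and O4 carries a formal negative charge and bears no further group. The isopropyl group hangs directly on C5, on one end of that row. Now the partner, `C1CC1[C:3]#[CH:1]`. Its triple bond joins C1, which carries a hydrogen, to C3, which carries the cyclopropyl ring. That partner stays the same in all four members.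

What must happen can also be read from the drawing. Two bonds form, C5-C1 and O4-C3, and these are the same two bonds in every member. The product `CC(C)[c:5]1[cH:1][c:3](C2CC2)[o:4][n:6]1` holds a five-membered ring that runs C5, N6, O4, C3, C1 and back to C5. At the transition state the reacting atoms likewise form a ring of five atoms.

Now for what differs. The change sits on C5 and nowhere else, right beside a forming bond. In the isopropyl member, C5 is attached to a saturated carbon that bears two methyl groups. The other three members attach C5 to a benzene ring instead. The 4-fluorophenyl member is `[O-:4][N+:6]#[C:5]c1ccc(F)cc1`, with its fluorine on the ring carbon opposite the one that bears C5. The 3-cyanophenyl member is `N#Cc1cccc(C#[N+][O-])c1`, with its cyano group two ring bonds away from that carbon. The 2-fluorophenyl member is `[O-][N+]#Cc1ccccc1F`, with its fluorine on the directly neighbouring ring carbon. As drawn, then, we have one alkyl group and three aryl groups, and among the aryl groups two carry fluorine and one carries a cyano group.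

Before any number appears, let us follow a forecaster who saw only these structures. The forecaster judged the alkyne to be a mildly electron-rich partner. It reasoned that the main interaction would run from the filled orbital of the alkyne to the empty orbital of the nitrile oxide. Groups that pull electron density out of the nitrile oxide should lower that empty orbital and should lower the barrier. The forecaster reasoned that the meta cyano group would pull strongly through induction and give nothing back, so the 3-cyanophenyl member should have the lowest barrier. Fluorine should pull through induction and should also give some density back. The forecaster argued that an ortho fluorine would pull harder on C5 and would twist the ring somewhat. The 2-fluorophenyl member should then sit below the 4-fluorophenyl member. The forecaster thought that in the 4-fluorophenyl member the returned density would partly cancel the pull. The isopropyl group was thought to donate electrons and to raise the empty orbital. The forecaster expected that the isopropyl member would have the highest barrier.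

Now the energies can speak. Here the level is ωB97M-V/def2-TZVP//B3LYP-D3(BJ)/def2-SVP in the gas phase, energies are told in electronic energy and a barrier is measured from the separated molecules, save where something else is named. The blind forecast that the barriers would rise in the order the 3-cyanophenyl member, the 2-fluorophenyl member, the 4-fluorophenyl member and the isopropyl member stays open: the calculation does not settle it: in rising order of the barrier in electronic energy above the separated molecules at ωB97M-V/def2-TZVP//B3LYP-D3(BJ)/def2-SVP in the gas phase: the 3-cyanophenyl member, 14.2 kcal/mol, and the isopropyl member, 14.5 kcal/mol, and the 4-fluorophenyl member, 14.7 kcal/mol, and the 2-fluorophenyl member, 14.8 kcal/mol, about the same. Across the four members that leaves a range of 0.6 kcal/mol between the lowest and the highest value of the barrier in electronic energy above the separated molecules at ωB97M-V/def2-TZVP//B3LYP-D3(BJ)/def2-SVP in the gas phase in the series. Scoring the same four transition states a second way gives a range of 1.0 kcal/mol between the lowest and the highest value of the barrier in electronic energy above the separated molecules at B3LYP-D3(BJ)/def2-SVP in the gas phase in the series.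

Let us turn from the climb to the whole reaction, from the two separate molecules to a product such as `N#Cc1cccc(-c2cc(C3CC3)on2)c1`. In rising order of the reaction energy in electronic energy between the separate, relaxed molecules of the two sides at ωB97M-V/def2-TZVP//B3LYP-D3(BJ)/def2-SVP in the gas phase: the 3-cyanophenyl member, -88.0 kcal/mol; the 4-fluorophenyl member, -86.7 kcal/mol, and the 2-fluorophenyl member, -86.2 kcal/mol, and the isopropyl member, -86.0 kcal/mol, about the same.

Next, look at the geometry of the saddle points, one pair of distances per member. The optimised structures have 2.19 Å for C5-C1 and 2.45 Å for O4-C3 at the transition state of the isopropyl member, and 2.20 Å for C5-C1 and 2.43 Å for O4-C3 at the transition state of the 4-fluorophenyl member. The two remaining members have 2.21 Å for C5-C1 and 2.47 Å for O4-C3 at the transition state of the 3-cyanophenyl member, and 2.20 Å for C5-C1 and 2.42 Å for O4-C3 at the transition state of the 2-fluorophenyl member.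

Distances are one measure, and bond orders are another, where bond orders are Wiberg bond orders in the IAO basis, at B3LYP-D3(BJ)/def2-SVP. Take the two new bonds as a pair. The two forming bonds have made 18% of their change in bond order on average at the transition state of the isopropyl member, and the two forming bonds have made 18% of their change in bond order on average at the transition state of the 4-fluorophenyl member. For the aryl members still to come, the two forming bonds have made 18% of their change in bond order on average at the transition state of the 3-cyanophenyl member, and the two forming bonds have made 19% of their change in bond order on average at the transition state of the 2-fluorophenyl member.

How evenly do the two new bonds change? One number answers that for each member. The calculation assigns a synchronicity of 0.80 at the transition state of the isopropyl member, and a synchronicity of 0.80 at the transition state of the 4-fluorophenyl member. The remaining two carry a synchronicity of 0.78 at the transition state of the 3-cyanophenyl member, and a synchronicity of 0.80 at the transition state of the 2-fluorophenyl member. Placed on the path from reactants to product, the transition state is early in all four members.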